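`C[C:6](=O)[N:9](C)[C:4](O)=[CH2:2]`

The ring of atoms in which the bonds change, four members at the saddle point, is C6, N9, C4 and C2 of `C[C:6](=O)[N:9](C)[C:4](O)=[CH2:2]>>C[C:6](=O)[CH2:2]/[C:4](O)=[N:9]/C`.

What changes in this step is this: a carbon-carbon bond forms, a carbon-nitrogen bond breaks, a carbon-nitrogen single bond becomes a double bond and a carbon-carbon double bond becomes a single bond; the class of this step holds steps that start from one molecule, taken from two public data sets and computed anew, that share one pattern of such changes with it. Membership goes by the changing bonds and by which of them share an atom, not by what else the molecule bears; the largest member has 10 non-hydrogen atoms.

What does the starting molecule hold at these four atoms? It is an acyclic amide whose nitrogen N9 bears three carbons: a methyl carbon, the carbonyl carbon C6 and the enol carbon C4. C6 carries a methyl group and a doubly bonded oxygen, and with these it forms the acetyl group of the amide. C4 carries a hydroxyl group and stands in a double bond to C2, a terminal methylene carbon.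

Which bonds change between these atoms? C6-C2 forms, a new bond from the methylene end to the carbonyl carbon. N9-C6 breaks, and N9 no longer bears the acetyl group. N9-C4 rises to a double bond, and C4-C2 drops to a single bond.

What is new in the product? C2 now stands as a methylene group between C6, a ketone carbon, and C4. C4 bears the hydroxyl group and the double bond to N9, and N9 bears the methyl group beside that double bond.

One level throughout, B3LYP-D3(BJ)/def2-SVP, geometries and harmonic frequencies included; 298.15 K, an ideal gas at 1 atm; in this class one molecule passes through the saddle point; each barrier is taken from the minimum at the reactant end of the path. The Gibbs free energy of activation is the electronic barrier plus the changes in zero-point energy and thermal enthalpy, plus the entropy term, which is minus the temperature times the change in entropy. The electronic barrier of this step, 46.0 kcal/mol, becomes 45.3 kcal/mol in free energy: the correction amounts to -0.7 kcal/mol. 194 steps counted for the class: a median correction of -1.7 kcal/mol, four in five between -3.4 kcal/mol and -0.6 kcal/mol; this step's correction lies inside that range. With 1.7 kcal/mol taken off, the electronic barrier met the barrier in free energy within 1.7 kcal/mol in at least four of five counted steps; the same serves for a further step of the class. Here: 46.0 kcal/mol less 1.7 kcal/mol leaves 44.3 kcal/mol, against 45.3 kcal/mol computed: 1.0 kcal/mol apart, inside the margin.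

How often such an estimate holds was counted on some computed cases of the class; for further cases it may hold less often.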